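`c1ccc([N-:4][N+:6]#[CH:3])cc1.c1coc([CH:1]=[O:8])n1`

You are after two new bonds, C3-O8 and N4-C1; find their atoms in the reaction as drawn: `c1ccc([N-:4][N+:6]#[CH:3])cc1.c1coc([CH:1]=[O:8])n1>>c1ccc([N:4]2[N:6]=[CH:3][O:8][C@@H:1]2c2ncco2)cc1`. As drawn, from left to right, this step is a 1,3-dipolar cycloaddition of a nitrile imine to a carbonyl group.

What is the molecule on the left? It is `[CH:3]#[N+:6][N-:4]c1ccccc1`, a chain of three reacting atoms: C3, N6 and N4. C3 bears one hydrogen and is triply bonded to N6, which has the formal positive charge. N4 has the formal negative charge and bears a phenyl ring. And its partner? That is `[O:8]=[CH:1]c1ncco1`, an aldehyde: C1 is double-bonded to O8 and bears a hydrogen and an oxazole ring, attached at the ring carbon between the ring oxygen and the ring nitrogen.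

What do you find on the product side? One molecule, `[CH:3]1=[N:6][N:4](c2ccccc2)[C@@H:1](c2ncco2)[O:8]1`, with a five-membered ring made of N4, N6, C3, O8 and C1. Where do the new bonds run? C3-O8 joins the end carbon of the nitrile imine to the carbonyl oxygen, and N4-C1 joins the phenyl-bearing nitrogen to the carbonyl carbon. What is gone? O8-C1 drops to a single bond. C3-N6 is drawn triple on the left and double on the right. Both formal charges are gone as well. C1 is now a stereocentre, drawn with one defined configuration.

The class is one in which two molecules become one; the two reaction energies told here are taken between the separate, relaxed molecules of the two sides, as the product side's energy less the reactant side's; geometries, harmonic frequencies and energies are all computed at B3LYP-D3(BJ)/def2-SVP in the gas phase; 298.15 K, every species an ideal gas at 1 atm. This step's reaction energy is -50.1 kcal/mol in electronic energy and -32.3 kcal/mol in free energy: a correction of +17.8 kcal/mol. +13.8 kcal/mol is the entropy term by itself: two freely moving molecules have become one, which trades translation and rotation for vibration; the remaining +4.0 kcal/mol of the correction comes from zero-point energy and thermal enthalpy. Leaving the class aside and counting all 22,021 computed steps in which two molecules become one, none larger than 28 non-hydrogen atoms, around a median of +18.1 kcal/mol, four in five of the corrections lie from +16.1 kcal/mol to +19.7 kcal/mol; so a step of no known class is estimated by its electronic reaction energy plus 18.1 kcal/mol, with 2.0 kcal/mol as the margin. The margin is too narrow for some kinds of joining, though, whose correction is only about 15 kcal/mol. Among 67 counted steps of this class the median correction is +19.0 kcal/mol; +17.7 kcal/mol to +20.1 kcal/mol holds four in five; the step told here stands inside that range. To estimate the reaction energy in free energy of a further step of this class, add 19.0 kcal/mol to its electronic reaction energy and allow 1.3 kcal/mol (how far that range reaches from its median); both margins are on the correction between the two kinds of energy, neither on the level's own error. This step by the coarser rule: -32.0 kcal/mol, against -32.3 kcal/mol from the calculation, a gap of 0.3 kcal/mol, inside that rule's margin of 2.0 kcal/mol. By the class's rule the estimate is -50.1 kcal/mol plus 19.0 kcal/mol, or -31.1 kcal/mol: a gap of 1.2 kcal/mol to the computed -32.3 kcal/mol, inside that rule's margin of 1.3 kcal/mol; the nearer estimate is the coarser one.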